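How high is the barrier for this step, and what does its transition state look like?

Let us begin with what the forecaster could see, and what not. It had the structures, the bonds that change, the level, the medium and what was asked, and it had no number from the calculation. You have the same drawing, so read it with me: `Br[c:2]1[cH:1][cH:9]o[cH:3]1.c1ccc(/[CH:4]=[N:6]/c2ncco2)cc1>>Br[C:2]1=[CH:1][C@@H:9]2O[C@H:3]1[C@@H:4](c1ccccc1)[N:6]2c1ncco1`. As drawn, from left to right, this step is a hetero-Diels-Alder reaction of a diene with a heterodienophile. Partner A is `Br[c:2]1[cH:1][cH:9]o[cH:3]1`, which bears C1, C2, C3 and C9, and partner B is `[CH:4](=[N:6]\c1ncco1)/c1ccccc1`, which bears C4 and N6.

Now go through the drawing atom by atom. The ring of partner A holds five atoms: C1, C2, C3, C9 and one oxygen. That oxygen joins C3 to C9, and the bromine stands on C2. In partner B, C4 carries the phenyl group, and N6 carries a second five-membered ring that holds oxygen and nitrogen. Two bonds form, C3-C4 and C9-N6. On the right of the drawing, C4-N6 drops to a single bond, and C2-C1 rises to a double bond.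

The forecaster reasoned that the ring on N6 pulls electron density out of the carbon-nitrogen double bond. It reasoned that this makes C4 the most electrophilic site. The forecaster expected the bromine on C2 to dampen C3 only slightly. It expected C3-C4 to be the shorter of the two forming bonds at the transition state, with both still long. The forecaster reasoned that partner A must give up the stabilisation of its ring and that partner B is only weakly activated. The forecaster expected both costs to show in the barrier. The transition state should sit midway along the path.

Now to the calculation. Here energies are given in electronic energy at ωB97X-D/def2-TZVP//B3LYP-D3(BJ)/def2-SVP in the gas phase and a barrier is counted from the separated molecules, unless something else is named. For this step the calculation arrives at a barrier that comes to 22.6 kcal/mol above the separated molecules, in electronic energy at ωB97X-D/def2-TZVP//B3LYP-D3(BJ)/def2-SVP in the gas phase. The blind forecast of 27.0 kcal/mol for the barrier in electronic energy above the separated molecules at ωB97X-D/def2-TZVP//B3LYP-D3(BJ)/def2-SVP in the gas phase lies 4.4 kcal/mol over the calculated value. Next comes a reaction energy that comes to -3.3 kcal/mol between the separate, relaxed molecules of the two sides, in electronic energy at ωB97X-D/def2-TZVP//B3LYP-D3(BJ)/def2-SVP in the gas phase.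

Let us turn to the geometry of the saddle point. At the transition state the reacting atoms form a ring of six atoms, in the exo arrangement with phenyl as the reference group. The optimised structure has a single imaginary frequency of 349i cm-1, and the path runs in one stage. Take the carbon-carbon bond in the making: the structure has C3-C4 measuring 1.79 Å at the transition state. The forecast of 2.15 Å for C3-C4 is 0.36 Å longer than the calculated value. Then take the carbon-nitrogen bond in the making, with C9-N6 measuring 2.25 Å. The forecast of 2.35 Å for C9-N6 is 0.10 Å longer than the calculated value and counts as a hit.

A word on terms comes next: by bond order is meant the Wiberg bond order in the IAO basis, by charge the IAO charge, at B3LYP-D3(BJ)/def2-SVP. How far have the bonds come at the saddle point? The two forming bonds carry a bond order of 0.66 for C3-C4 at the transition state and a bond order of 0.30 for C9-N6. Around the ring of partner A, the calculation has a bond order of 1.55 for C2-C1, a bond order of 1.14 for C3-C2 and a bond order of 1.28 for C1-C9. The double bond of partner B shows a bond order of 1.22 for C4-N6. C3-C4 has made 71% of its change in bond order, and C9-N6 has made 33% of its change in bond order. On average the two forming bonds stand at 52% of their change in bond order. The blind forecast that the transition state would be central holds: the saddle point is central.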